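The two carbons of the double bond in `C/[CH:8]=[CH:9]/N` carry different groups: C8 bears a methyl group and C9 an amino group. In the other reactant, `[H]/N=[CH:7]/[O:1]N`, C7 is doubly bonded to a nitrogen that carries a hydrogen and singly bonded to O1, and O1 in turn carries an amino group. In the product, `[H]/N=[CH:7]/[CH:9](N)[CH:8](C)[O:1]N`, C7 is bonded to C9 and O1 to C8, so the oxygen with its amino group has passed from C7 onto C8. Thus C9-C7 forms, C8-O1 forms, C7-O1 breaks and C9-C8 drops to a single bond. All of this belongs to the same step, and at the saddle point the reacting atoms form a ring of four atoms. That saddle point and the minima on both sides were optimised at B3LYP-D3(BJ)/def2-SVP in the gas phase. The levels B3LYP/def2-SVP and ωB97M-V/def2-TZVP are single points on those geometries. How high does this saddle point lie above the separated molecules, and what does each other level do to that number? Energies are given in electronic energy at B3LYP-D3(BJ)/def2-SVP in the gas phase, unless something else is named, and a barrier is counted from the separated molecules. The level that shares the basis set of the geometry's own level comes first. Going from B3LYP-D3(BJ)/def2-SVP to B3LYP/def2-SVP//B3LYP-D3(BJ)/def2-SVP, in electronic energy in the gas phase, raises the barrier, counted from the separated molecules, by 5.8 kcal/mol. The next level has another functional and another basis set. For this one, going from B3LYP-D3(BJ)/def2-SVP to ωB97M-V/def2-TZVP//B3LYP-D3(BJ)/def2-SVP, in electronic energy in the gas phase, raises the barrier, counted from the separated molecules, by 5.8 kcal/mol. Now the barriers themselves, in the same order of levels. With the saddle point and the minima on both sides kept as optimised at B3LYP-D3(BJ)/def2-SVP, the barrier in electronic energy above the separated molecules in the gas phase comes to 57.9 kcal/mol at B3LYP-D3(BJ)/def2-SVP, 63.7 kcal/mol at B3LYP/def2-SVP and 63.6 kcal/mol at ωB97M-V/def2-TZVP.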